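Question: how high is the barrier for closing the pyrrolidine ring in `C/[N+:2]([CH2-:6])=[CH:5]/C#N.CN(C)[CH:9]=[CH2:7]>>CN(C)[C@@H:9]1[CH2:6][N:2](C)[C@H:5](C#N)[CH2:7]1`, how long are the two new bonds at the exo transition state, and where along the path does that transition state lie?

The forecaster could see the drawn structures, the list of bonds that change, the level of theory and the medium; it saw no computed energy, length or bond order. What the structures show is this: partner A is `[CH2-:6]/[N+:2](C)=[CH:5]\C#N`, which bears N2, C5 and C6, and partner B is `[CH2:7]=[CH:9]N(C)C`, which bears C7 and C9. N2 carries a formal positive charge and C6 a formal negative one. C5 bears the cyano group, and C9 bears the dimethylamino group. C5-C7 forms and C6-C9 forms, so a five-membered ring closes. In the product it holds one nitrogen and four carbons.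

From these structures the forecaster reasoned, probably mistakenly, that the cyano group should make C5 the electrophilic end of its molecule (the group stabilises negative charge on C5, so the electrophilic end is more likely C6). It reasoned that the dimethylamino group would push electron density onto C7. The forecaster concluded that the contact of C7 with C5 should be the stronger of the two pairings, and that C5-C7 should therefore be the shorter of the two forming bonds at the saddle point. The forecaster thought that C6 and C9 would complement each other less, so that C6-C9 was expected to be clearly longer. For the barrier, the forecaster argued that a reactive, high-energy ylide and a strongly donating enamine should meet with only a small climb from their complex. The forecaster judged that turning two pi bonds into two sigma bonds should release much energy, and that the transition state should therefore be early.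

Now the geometry of the optimised saddle point. It has C5-C7 at 2.32 Å at the transition state. On this length, the forecast of 2.20 Å for C5-C7 came out 0.12 Å too short, which counts as a hit. The second contact is found as C6-C9 at 2.31 Å. The forecast of 2.50 Å for C6-C9 came out 0.19 Å too long. For reference, the ring at the end of the path has C5-C7 at 1.56 Å at the product end of the path and C6-C9 at 1.57 Å.

The next question is how far the bonding has come at that point. A word on definitions: the bond orders are of Wiberg's kind, in the IAO basis and the charges are IAO charges, at B3LYP-D3(BJ)/def2-SVP. The saddle point shows C5-C7 with a bond order of 0.32 at the transition state and C6-C9 with a bond order of 0.34. Within partner B the calculation finds C7-C9 with a bond order of 1.46, and within partner A C6-N2 with a bond order of 1.29. Expressed as progress, on average the two forming bonds stand at 35% of their change in bond order. As to the course of the path, the path has a single stage, and along the path C6-C9 and C5-C7 change together. Regarding the position of the saddle point: the blind forecast that the transition state would be early holds: this is an early transition state.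

What remains is the energy. The convention is stated once: what follows is electronic energy at ωB97M-V/def2-TZVP on geometries from B3LYP-D3(BJ)/def2-SVP in the gas phase wherever nothing else is named, with each barrier counted from the complex of the two partners. The ring closure comes with a -44.6 kcal/mol reaction energy in electronic energy between the minima at the two ends of the path at ωB97M-V/def2-TZVP//B3LYP-D3(BJ)/def2-SVP in the gas phase. Two other functionals on the same geometries give a frame for the height of the saddle point. One yields a barrier of 14.1 kcal/mol in electronic energy above the complex of the two partners at PBE0-D3(BJ)/def2-TZVP//B3LYP-D3(BJ)/def2-SVP in the gas phase. Another yields a barrier of 17.2 kcal/mol in electronic energy above the complex of the two partners at M06-2X/def2-TZVP//B3LYP-D3(BJ)/def2-SVP in the gas phase. The value that answers the question is a barrier of 16.6 kcal/mol in electronic energy above the complex of the two partners at ωB97M-V/def2-TZVP//B3LYP-D3(BJ)/def2-SVP in the gas phase. Set against it, the blind forecast of 9.5 kcal/mol for the barrier in electronic energy above the complex of the two partners at ωB97M-V/def2-TZVP//B3LYP-D3(BJ)/def2-SVP in the gas phase came out 7.1 kcal/mol too low.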